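`c1c(-c2n[c:6](sc2)[NH:1][C:4](=[O:3])[C:5](O)=[O:2])c(O)cc(-c2ccccc2)c1`

Next to C4-N1 I find O3 and C5 on the carbon end, H1 and C6 on the nitrogen end. C5 is the carbon of a carboxylic acid group, with O2 as its carbonyl oxygen and a hydroxyl beside it. C6 sits in a thiazole ring, between the ring sulfur and the ring nitrogen. That ring carries a phenol ring, and the phenol ring carries a phenyl group. I draw it: `c1c(-c2n[c:6](sc2)[NH:1][C:4](=[O:3])[C:5](O)=[O:2])c(O)cc(-c2ccccc2)c1`. Start and end share the same drawing and the same bonds.

The motion is a turn around the carbon-nitrogen bond of an N-aryl amide. I take C4-N1 as my axis. Behind both energies and geometries stands OrbMol v2, which is a neural network potential.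

The drawing leaves me questions. Where do C6 and H1 go? Does the axis stretch on the way? Does C4-O3 respond? Does N1 stay flat, or does it fold into a pyramid? Does H1 stay near O2? Do the neighbouring bonds sit still?

I start with the swap. C6 and H1 trade places: C6 is on the side of O3 in the first minimum, H1 in the second minimum. In the first minimum the dihedral angle O3-C4-N1-H1 is about 180°, at the saddle point 114°, in the second minimum about 10°. At the saddle point C6 and H1 straddle the carbonyl plane and lean away from O3. C4-N1 goes from 1.36 Å in the first minimum to 1.43 Å in the transition state and to 1.37 Å in the second minimum. C4-O3 moves from 1.21 Å in the first minimum to 1.19 Å at the saddle point and to 1.20 Å in the second minimum. In the first minimum the angle sum at N1 is 360°, at the transition state about 340°, in the second minimum 360°. Just one of the two ways over the top was computed.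

Now I look outward from the axis, to the acid group and the thiazole. At the saddle point the distance H1···O2 comes to 2.8 Å; it is 2.3 Å in the first minimum and 3.9 Å in the second minimum. C5-C4 turns as well on the way. The departure from flat about C5-C4 runs from about 0° through about 15° in the transition structure to about 60°. N1-C6 turns as well on the way.

OrbMol v2 approximates ωB97M-V/def2-TZVPD. I turn to the energies. The zero is the starting form, in gas-phase electronic energy, unless noted. I read a barrier of 21.2 kcal/mol in electronic energy. The path began from one initial conformer. I note a free energy barrier of 20.5 kcal/mol at 298 K and one atmosphere (low modes after Grimme). I add a barrier of 11.3 kcal/mol in electronic energy for the way back. The step ends 9.9 kcal/mol above its start in electronic energy. In free energy at 298 K the end lies at 9.2 kcal/mol against the start.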